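`C[n:7]1[n:1][c:8](-c2ccc(F)cc2)[o:5][c:9]1=O`

How far does the barrier of this step depend on the kind of calculation, and what do I allow for on the next step like it?

Let us start with what sits on the atoms that react, and take them one at a time. N7 bears a methyl group, C8 bears a phenyl ring with fluorine in the para position, and C9 bears a carbonyl oxygen outside the ring. These three atoms stand in one five-membered ring, which runs N7, N1, C8, O5, C9 and back to N7. In the reactant, N1 and O5 carry no group at all: each has only its two ring neighbours.

Here is the step as drawn: `C[n:7]1[n:1][c:8](-c2ccc(F)cc2)[o:5][c:9]1=O>>C[N-:7][N+:1]#[C:8]c1ccc(F)cc1.O=[C:9]=[O:5]`.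

The step drawn here, read from left to right, is a loss of carbon dioxide from a 1,3,4-oxadiazol-2(3H)-one to a nitrile imine.

Now read the labels across the arrow. One molecule goes in and two come out. Two ring bonds break, C8-O5 and N7-C9, and these two cuts divide the ring into two pieces. One piece holds O5 and C9. There, C9-O5 rises to a double bond, and C9 now stands between two doubly bonded oxygen atoms. The other piece is an open chain of N7, N1 and C8, with the methyl group at one end and the fluorophenyl ring at the other. In this chain, C8 and N1 are joined by a triple bond, N1 bears a formal positive charge, and N7 bears a formal negative charge. No hydrogen atom shifts anywhere in the step.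

Counted from the reactant at its lowest located minimum: electronic energies, gas phase, geometries from B3LYP-D3(BJ)/def2-SVP throughout.

Between B3LYP-D3(BJ)/def2-SVP and ωB97M-V/def2-TZVP this step's barrier moves by +5.8 kcal/mol: from 54.9 kcal/mol to 60.7 kcal/mol.

In its class, 82 steps computed alike, the same change comes to +5.6 kcal/mol in the median and to between +5.0 kcal/mol and +6.7 kcal/mol in eight of ten: this step lies inside that span.

For a next step of this class computed alike: add the class's median to the barrier at B3LYP-D3(BJ)/def2-SVP and allow for 1.1 kcal/mol: in eight of ten or more of these steps the sum lay that near the barrier at ωB97M-V/def2-TZVP.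

This step's own sum, 60.5 kcal/mol, misses its barrier at ωB97M-V/def2-TZVP by 0.2 kcal/mol: within the allowance; with nothing added the two barriers lie 5.8 kcal/mol apart; this step is one of the 82 steps counted.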